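Look at the two molecules as drawn before you think about any energy. In `Fc1ccc([C:1]#[N+:9][O-:3])cc1` the carbon C1 carries the fluorophenyl ring and is triply bonded to N9, which bears a formal positive charge; O3, at the end of this unit, bears the formal negative charge. In `C/[CH:7]=[CH:8]/Br` the alkene carbon C7 carries a methyl group and C8 carries the bromine. What has to happen to reach `C[C@@H:7]1[O:3][N:9]=[C:1](c2ccc(F)cc2)[C@H:8]1Br`? Two bonds form: C1-C8 forms and O3-C7 forms. In the drawing, C1-N9 drops to a double bond and C8-C7 drops to a single bond. The product is a five-membered ring, with the methyl group on the carbon next to oxygen and the bromine on the carbon next to the aryl-bearing carbon. At the saddle point the reacting atoms form a ring of five atoms.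

Now you need a convention before any energy is named: what follows is electronic energy at B3LYP-D3(BJ)/def2-SVP in the gas phase wherever nothing else is named, with each barrier counted from the separated molecules. The saddle point and the minima on both sides were optimised at that level, and every other level is a single point on those geometries. How high is the barrier there, and what do the other levels make of it?

For this step you find a barrier in electronic energy above the separated molecules at B3LYP-D3(BJ)/def2-SVP in the gas phase that comes to 9.4 kcal/mol. Take away the dispersion term and you have a barrier in electronic energy above the separated molecules at B3LYP/def2-SVP//B3LYP-D3(BJ)/def2-SVP in the gas phase that comes to 18.1 kcal/mol. Change the basis set and you get a barrier in electronic energy above the separated molecules at B3LYP-D3(BJ)/6-31G(d)//B3LYP-D3(BJ)/def2-SVP in the gas phase that comes to 8.2 kcal/mol. Next in the row stands a barrier in electronic energy above the separated molecules at M06-2X/6-31G(d)//B3LYP-D3(BJ)/def2-SVP in the gas phase that comes to 13.9 kcal/mol. The row closes with a barrier in electronic energy above the separated molecules at PBE0-D3(BJ)/def2-SVP//B3LYP-D3(BJ)/def2-SVP in the gas phase that comes to 10.1 kcal/mol.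

Which way does each shift go, and by how much? On the dispersion term, at B3LYP-D3(BJ)/def2-SVP, in electronic energy, the D3(BJ) dispersion term lowers the barrier, counted from the separated molecules, by 8.7 kcal/mol. For the other basis set, set against B3LYP-D3(BJ)/def2-SVP, B3LYP-D3(BJ)/6-31G(d)//B3LYP-D3(BJ)/def2-SVP lowers the barrier, counted from the separated molecules, by 1.2 kcal/mol, both in electronic energy in the gas phase. Then, set against B3LYP-D3(BJ)/def2-SVP, M06-2X/6-31G(d)//B3LYP-D3(BJ)/def2-SVP raises the barrier, counted from the separated molecules, by 4.5 kcal/mol, both in electronic energy in the gas phase. And finally, set against B3LYP-D3(BJ)/def2-SVP, PBE0-D3(BJ)/def2-SVP//B3LYP-D3(BJ)/def2-SVP moves the barrier, counted from the separated molecules, by 0.6 kcal/mol, which counts as about the same, both in electronic energy in the gas phase.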